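In which ring of atoms do the bonds change? To name it, start from the reaction as drawn: `o1[cH:3][cH:9][cH:4][cH:1]1.C[C:5](c1ccc(OC(F)(F)F)cc1)=[S:2]>>C[C@:5]1(c2ccc(OC(F)(F)F)cc2)[C@@H:3]2O[C@@H:1]([CH:4]=[CH:9]2)[S:2]1`. As drawn, from left to right, this step is a hetero-Diels-Alder reaction of a diene with a thiocarbonyl compound. On the left, C5 carries a methyl group and an aryl ring with a trifluoromethoxy group in the para position, and it is double-bonded to S2. In the five-membered ring, the oxygen joins C3 and C1. On the right, C3-C5 and C1-S2 are new bonds, C5-S2 drops to a single bond, C3-C9 and C4-C1 drop to single bonds, and C9-C4 rises to a double bond. At the transition state the reacting atoms form a ring of six atoms, C3, C9, C4, C1, S2 and C5, and its shape is endo.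

The saddle point and the minima on both sides were optimised at B3LYP-D3(BJ)/def2-SVP; each other level named below is a single point on those geometries. A sceptic has three questions. How high is the barrier at the level of the geometry? What does each other level give on the same structures? How far does each of those numbers stand from the first? Unless the sentence names something else, read every energy as electronic energy at B3LYP-D3(BJ)/def2-SVP in the gas phase and every barrier as measured from the separated molecules.

Start at the level of the geometry, where the calculation finds a barrier of 10.4 kcal/mol at B3LYP-D3(BJ)/def2-SVP in the gas phase, in electronic energy, above the separated molecules. What stands there once the basis set is exchanged and the functional stays? On the same geometries, the answer is a barrier of 10.4 kcal/mol at B3LYP-D3(BJ)/6-31G(d)//B3LYP-D3(BJ)/def2-SVP in the gas phase, in electronic energy, above the separated molecules. The next question concerns a second functional on the basis set of the geometry, and here the computed value is a barrier of 6.3 kcal/mol at PBE0-D3(BJ)/def2-SVP//B3LYP-D3(BJ)/def2-SVP in the gas phase, in electronic energy, above the separated molecules. That functional on its other basis set comes out at a barrier of 9.6 kcal/mol at PBE0-D3(BJ)/def2-TZVP//B3LYP-D3(BJ)/def2-SVP in the gas phase, in electronic energy, above the separated molecules. A third functional, on the basis set of the geometry, has a barrier of 12.5 kcal/mol at ωB97X-D/def2-SVP//B3LYP-D3(BJ)/def2-SVP in the gas phase, in electronic energy, above the separated molecules. The closing level of the series brings a fourth functional and stands at a barrier of 12.9 kcal/mol at ωB97M-V/def2-TZVP//B3LYP-D3(BJ)/def2-SVP in the gas phase, in electronic energy, above the separated molecules.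

Now the reaction energies, with the levels in the same order. The level of the geometry has a reaction energy of -3.7 kcal/mol at B3LYP-D3(BJ)/def2-SVP in the gas phase, in electronic energy, between the separate, relaxed molecules of the two sides. Its exchanged basis set has a reaction energy of -4.5 kcal/mol at B3LYP-D3(BJ)/6-31G(d)//B3LYP-D3(BJ)/def2-SVP in the gas phase, in electronic energy, between the separate, relaxed molecules of the two sides. The second functional brings a reaction energy of -11.7 kcal/mol at PBE0-D3(BJ)/def2-SVP//B3LYP-D3(BJ)/def2-SVP in the gas phase, in electronic energy, between the separate, relaxed molecules of the two sides. On its other basis set stands a reaction energy of -9.1 kcal/mol at PBE0-D3(BJ)/def2-TZVP//B3LYP-D3(BJ)/def2-SVP in the gas phase, in electronic energy, between the separate, relaxed molecules of the two sides. The third functional brings a reaction energy of -7.8 kcal/mol at ωB97X-D/def2-SVP//B3LYP-D3(BJ)/def2-SVP in the gas phase, in electronic energy, between the separate, relaxed molecules of the two sides. The closing level has a reaction energy of -8.9 kcal/mol at ωB97M-V/def2-TZVP//B3LYP-D3(BJ)/def2-SVP in the gas phase, in electronic energy, between the separate, relaxed molecules of the two sides.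

Against the level of the geometry, how large is each shift in the barrier? Take the exchanged basis set to begin with: going from B3LYP-D3(BJ)/def2-SVP to B3LYP-D3(BJ)/6-31G(d)//B3LYP-D3(BJ)/def2-SVP, in electronic energy in the gas phase, moves the barrier, counted from the separated molecules, by 0.0 kcal/mol: the two values count as about the same. For the second functional, going from B3LYP-D3(BJ)/def2-SVP to PBE0-D3(BJ)/def2-SVP//B3LYP-D3(BJ)/def2-SVP, in electronic energy in the gas phase, lowers the barrier, counted from the separated molecules, by 4.1 kcal/mol. With that functional on its other basis set, going from B3LYP-D3(BJ)/def2-SVP to PBE0-D3(BJ)/def2-TZVP//B3LYP-D3(BJ)/def2-SVP, in electronic energy in the gas phase, moves the barrier, counted from the separated molecules, by 0.8 kcal/mol: the two values count as about the same. For the third functional, going from B3LYP-D3(BJ)/def2-SVP to ωB97X-D/def2-SVP//B3LYP-D3(BJ)/def2-SVP, in electronic energy in the gas phase, raises the barrier, counted from the separated molecules, by 2.1 kcal/mol. And for the fourth, going from B3LYP-D3(BJ)/def2-SVP to ωB97M-V/def2-TZVP//B3LYP-D3(BJ)/def2-SVP, in electronic energy in the gas phase, raises the barrier, counted from the separated molecules, by 2.5 kcal/mol.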